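The pyridine, the methyl-bearing triazole and the mesyl group stay untouched on both sides of this step, which leaves your question: what happens to the ketone? Here is the step, from the indanone ketone and the ruthenium hydride to the alcohol: `Cc1c(-c2ccc3c(c2)CC[C:6]3=[O:2])nnn1-c1cccnc1.[RuH:5]<-1<-2<-3<-4<-5<-6([N](CC[NH2:1]1)S(=O)(C)=O)<-[cH]1[c]2([cH]3[c]6([cH]5[c]14C)C)C>>Cc1c(-c2ccc3c(c2)CC[C@@H:6]3[OH:2])nnn1-c1cccnc1.[Ru:5]<-1<-2<-3<-4<-56(<-[cH]7[c]1(C)[cH]2[c]5([cH]4[c]37C)C)[N](S(=O)(C)=O)CC[NH:1]6`. Geometries and energies come from a neural network potential named OrbMol v2. An arrow in the drawing shows a ligand atom that lends electrons to the metal, and neighbouring carbons with arrows are held side-on as one unit. At the start Ru5 holds mesitylene and a mesylated ethylenediamine. Ru5 also holds H5, and its amine nitrogen N1 carries H1. As drawn, the step is a transfer of two hydrogens, one from ruthenium and one from nitrogen, to a carbonyl group. By the drawing, C6-H5 and O2-H1 form, and Ru5-H5 and N1-H1 break. At the start and at the end the two drawn molecules make up a single complex. The aromatic ring on C6 points away from the ring ligand of Ru5, and the opposite arrangement was not computed.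

The forecaster saw the drawing, the kind of step, the method and a note on the starting form, but no number. The forecaster reasoned that the electron-rich mesitylene ring and the sulfonamide nitrogen made the hydride strongly nucleophilic, while the same metal centre made the N1-H1 proton acidic. It judged the starting form an organised pair, with that proton already hydrogen-bonded to O2, and it expected little approach cost in this profile. It expected a concerted but uneven step, with H5 reaching C6 first and H1 following late as charge built on O2. It judged C6 a fairly good acceptor, thanks to the aryl ring bearing an electron-poor triazole, though it counted a cost for the conjugation lost on reduction. It reasoned that this approach lacked a stabilising contact between the mesitylene hydrogens and the aromatic ring, and it added a little to the barrier. It also expected the withdrawing mesyl group to stabilise the developing amido nitrogen, yet it judged that the bonds broken cost slightly more than the alcohol gained, leaving the step mildly uphill. At the transition state it expected C6-H5 still long and Ru5-H5 only somewhat stretched.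

Now for the calculation. OrbMol v2 imitates ωB97M-V/def2-TZVPD; a small network taught at that level on like steps corrected the electronic energies. The electronic energies hold no zero-point energy, and a hydrogen moves in this step. Barriers count from the starting form, in gas-phase electronic energy. The path climbs to a saddle point 24.6 kcal/mol above the start. Only one starting arrangement and conformer of the partners was followed. The guess of 10.0 kcal/mol for the barrier ended up 14.6 kcal/mol too low. The end lies 11.3 kcal/mol above the start, which leaves a return barrier of 13.3 kcal/mol. On end minus start the forecaster offered 4.0 kcal/mol, which is 7.3 kcal/mol too low. At the transition state the hydride lies nearer to carbon than to the metal but still bridges both, and the proton is on the move. C6-H5 is 1.22 Å at the top of the barrier, and at the top of the barrier Ru5-H5 comes to 1.91 Å. The guess for C6-H5 at the saddle point, 1.55 Å, ended up 0.33 Å too long, and the guess for Ru5-H5 at the transition state, 1.73 Å, lay 0.18 Å too short. At the top of the barrier O2-H1 reads 1.32 Å, and N1-H1 is 1.18 Å at the top of the barrier. O2-C6 reads 1.32 Å at the top of the barrier, and Ru5-N1 reads 2.09 Å at the top of the barrier. The angle Ru5-H5-C6 is 153° at the top of the barrier, and the angle N1-H1-O2 measures 167° at the top of the barrier. No bond lengths are given for the start and the end, as too few were checked. A stop on the way, at an ion pair in which only the hydride has moved, is not ruled out by this method, and it would mean a second saddle point.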